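`CC(=O)OC[C@@H]1[C@@H](C)[C@@H:8]2[CH:5]=[CH:4][C@H:3]1[C:6](=O)[O:1]2>>O=[C:6]=[O:1].CC(=O)OC[C@@H]1[C@@H](C)[CH:8]=[CH:5][CH:4]=[CH:3]1`

`CC(C)[C@H]1[C@H](C)[C@H:8]2[CH:5]=[CH:4][C@@H:3]1[C:6](=O)[O:1]2>>O=[C:6]=[O:1].CC(C)[C@H]1[C@H](C)[CH:8]=[CH:5][CH:4]=[CH:3]1`

Taken from left to right as drawn, each of the two reactions is a retro-Diels-Alder loss of carbon dioxide from the bicyclic adduct of a 2-pyrone and an alkene.

Both members start from one core: a bridged lactone with C3 and C8 as its bridgehead carbons. Three two-atom bridges join these bridgeheads. The first is the alkene pair C4 and C5, the second is the lactone pair C6 and O1, with C6 carrying the carbonyl oxygen, and the third is a pair of saturated ring carbons. One of these saturated carbons is bonded to C8 and carries a methyl group; the other is bonded to C3 and carries the group that differs. Each left-hand side is one molecule. Each right-hand side holds two: carbon dioxide and a cyclohexadiene, which has a six-membered ring. The carbon dioxide is built from C6, O1 and the carbonyl oxygen. In both members, C3-C6 breaks and C8-O1 breaks. C4-C5 drops to a single bond, while C3-C4, C5-C8 and O1-C6 each rise to a double bond. The changed group is an acetoxymethyl group in the acetoxymethyl member, attached through its methylene carbon, and an isopropyl group in the isopropyl member, attached through its branching carbon. The ring carbon bearing it has no label of its own. On the left-hand side the group sits next to C3, and on the right-hand side it sits next to C3 again, where C3 is an end of the diene.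

Gas phase and electronic energy are common to the four reaction energies; reactants and products keep the structures optimised at B3LYP-D3(BJ)/def2-SVP, at whichever level their energy is computed; one definition serves both members: right-hand side less left-hand side, taken between the separate, relaxed molecules of the two sides; lower means further towards the negative; at 1.0 kcal/mol or less apart, two reaction energies are too close to call.

The acetoxymethyl member's reaction energy at B3LYP/def2-SVP amounts to -9.9 kcal/mol, the isopropyl member's to -7.4 kcal/mol: a difference of 2.5 kcal/mol, and the acetoxymethyl member lies lower.

Taken at B3LYP-D3(BJ)/def2-SVP, the reaction energy is -2.6 kcal/mol in the acetoxymethyl member's case and -1.9 kcal/mol in the isopropyl member's: a difference of 0.7 kcal/mol, too close to call.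

The difference, the isopropyl member's reaction energy less the acetoxymethyl member's, is what a formal exchange would cost or give: the isopropyl member's reaction forwards together with the acetoxymethyl member's backwards.

Putting B3LYP-D3(BJ)/def2-SVP in place of B3LYP/def2-SVP shifts the acetoxymethyl member's reaction energy by +7.3 kcal/mol and the isopropyl member's by +5.5 kcal/mol; with its sign, the difference is +2.5 kcal/mol before and +0.7 kcal/mol after the change, 1.8 kcal/mol apart.

For this class the count runs over 115 pairs, which draw on 117 reactions: one reaction energy shifts by 6.0 kcal/mol and a pair's difference by 0.2 kcal/mol (median sizes); in eight pairs out of ten the difference changes by 0.6 kcal/mol at most; 59 pairs can be ranked at B3LYP/def2-SVP, and at B3LYP-D3(BJ)/def2-SVP the ranking is unchanged in 47, reversed in none and lost, as too close, in 12; the pairs counted for the class include this pair.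

Given a further pair from this class, estimate the difference at B3LYP-D3(BJ)/def2-SVP by the one at B3LYP/def2-SVP; eight times out of ten the two lie within 0.6 kcal/mol; the lower member stays the lower in 47 of 59 pairs that can be ranked; one reaction energy alone shifts by 6.0 kcal/mol in the median, at least double the 0.2 kcal/mol of a difference; what is measured is the change of level, not the error of either level.

This pair: a change of 1.8 kcal/mol in the difference, outside the 0.6 kcal/mol that covers eight pairs in ten; at B3LYP/def2-SVP the lower reaction energy belongs to the acetoxymethyl member; at B3LYP-D3(BJ)/def2-SVP the call is too close.

How often such an estimate holds was counted on some computed cases of the class; for further cases it may hold less often.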